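`COC(=O)C[N+:7](=[CH2:6])[O-:1].FC(F)C[C:4]#[CH:9]`

Notes to self on this step. Start with the ring in which the bonds change: five atoms, O1, N7, C6, C9 and C4. The reaction as drawn is `COC(=O)C[N+:7](=[CH2:6])[O-:1].FC(F)C[C:4]#[CH:9]>>COC(=O)C[N:7]1[CH2:6][CH:9]=[C:4](CC(F)F)[O:1]1`.

On the left stand two separate molecules. In `[CH2:6]=[N+:7]([O-:1])CC(=O)OC`, N7 carries the formal plus charge and O1 the formal minus charge. N7 is double-bonded to C6, a methylene end, and its remaining substituent is the methylene that leads to the methyl ester. In `[CH:9]#[C:4]CC(F)F`, the triple bond joins C9, the terminal carbon with its one hydrogen, to C4, which carries the difluoroethyl chain.

Now read across to the right, to `COC(=O)C[N:7]1[CH2:6][CH:9]=[C:4](CC(F)F)[O:1]1`. Two bonds form: C6-C9 links the methylene end to the terminal alkyne carbon, and O1-C4 links the oxygen to the carbon with the chain. As drawn, C6-N7 is double on the left and single on the right, and C9-C4 is triple on the left and double on the right. N7-O1 is drawn single on both sides. The formal charges on N7 and O1 are gone on the right. The drawn product is a five-membered ring with nitrogen and oxygen as neighbours, and the ester arm on N7 and the difluoroethyl chain on C4 both stand outside it.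

The step drawn here, read from left to right, is a 1,3-dipolar cycloaddition of a nitrone to an alkyne.

Now the ground rules for the numbers. What follows is electronic energy at B3LYP-D3(BJ)/def2-SVP in the gas phase wherever nothing else is named, with each barrier counted from the complex of the two partners. Also, by bond order is meant the Wiberg bond order in the IAO basis.

The two distances to watch along the path are C6-C9 and O1-C4. Once 25% of the stretch of the path in which the bonds change lies behind, the electronic energy at B3LYP-D3(BJ)/def2-SVP in the gas phase has come to 10.3 kcal/mol above the complex of the two partners; C6-C9 measures 2.38 Å (bond order 0.18), O1-C4 measures 2.29 Å (0.15).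

Where does the transition state lie? The transition state comes at 38% of the stretch of the path in which the bonds change.

How high is it? The calculation puts the step at a barrier of 12.2 kcal/mol in electronic energy above the complex of the two partners at B3LYP-D3(BJ)/def2-SVP in the gas phase, and beside it stands a barrier of 15.2 kcal/mol in electronic energy above the complex of the two partners at ωB97M-V/def2-TZVP//B3LYP-D3(BJ)/def2-SVP in the gas phase.

How far have the two forming bonds come at that saddle point? At the transition state the two forming bonds stand, on average, at 30% of their change in bond order; under 40% counts as early and over 60% as late, so it is early; the per cent of the stretch measures something else, the place on the way.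

The path runs in one stage.

Back to C6-C9 and O1-C4 once again. Once 76% of the stretch of the path in which the bonds change lies behind, the electronic energy at B3LYP-D3(BJ)/def2-SVP in the gas phase has come to 11.5 kcal/mol below the complex of the two partners; C6-C9 measures 1.71 Å (bond order 0.87), O1-C4 measures 1.79 Å (0.72).

The path goes on beyond the point at 76% of that stretch: the energy there is still 35.3 kcal/mol above the minimum at the product end of the path. Over the whole step the calculation gives a reaction energy of -46.8 kcal/mol in electronic energy between the minima at the two ends of the path at B3LYP-D3(BJ)/def2-SVP in the gas phase.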